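`C[C:3]#[N+:4][O-:6].COc1ccc(C[C:8]#[CH:7])cc1`

Reacting atoms as drawn, with a methyl group on C3 and a benzylic methylene group on C8: `C[C:3]#[N+:4][O-:6].COc1ccc(C[C:8]#[CH:7])cc1>>COc1ccc(C[c:8]2[c:3](C)[n:4][o:6][cH:7]2)cc1`. The step drawn here, read from left to right, is a 1,3-dipolar cycloaddition of a nitrile oxide to an alkyne.

The nitrile oxide `C[C:3]#[N+:4][O-:6]` is a short linear chain as written. The methyl carbon is bonded to C3, C3 is triple-bonded to N4, and N4 is bonded to O6. N4 carries the formal positive charge and O6 the formal negative charge. O6 has no other neighbour.

The alkyne `[CH:7]#[C:8]Cc1ccc(OC)cc1` is a terminal one. C7 carries the one alkyne hydrogen, and C8 carries the methylene group, which links it to a benzene ring. That ring has a methoxy group para to the methylene group. Neither the benzene ring nor the methoxy group is bonded directly to a reacting atom: the methylene group stands between C8 and the ring.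

Two bonds form, C3-C8 and O6-C7. The carbon end of the nitrile oxide is joined to the inner alkyne carbon, the one with the methylene group, and the oxygen end is joined to the terminal alkyne carbon, the one with the hydrogen. C3-N4 and C8-C7 are both triple bonds on the left of the drawing and ring bonds on the right. N4-O6 is drawn as a single bond on both sides.

What is new in `COc1ccc(C[c:8]2[cH:7][o:6][n:4][c:3]2C)cc1` is a neutral five-membered isoxazole ring made of C3, N4, O6, C7 and C8, with the methyl group on C3, the methylene group on C8 and the hydrogen on C7.

Counted from the separated molecules: electronic energies, gas phase, geometries from B3LYP-D3(BJ)/def2-SVP throughout. The barrier of this step: 17.7 kcal/mol at M06-2X/def2-TZVP; 14.6 kcal/mol at ωB97M-V/def2-TZVP; the move, -3.1 kcal/mol. The 111 steps of its class computed alike show -2.9 kcal/mol in the median for that change, eight of ten between -3.8 kcal/mol and -1.5 kcal/mol: this step lies inside that span. Add the class's median to a barrier at M06-2X/def2-TZVP: in eight of ten or more of these steps the sum lay within 1.4 kcal/mol of the barrier at ωB97M-V/def2-TZVP; on a next step of the class allow for as much. For this step the sum is 14.8 kcal/mol and the barrier at ωB97M-V/def2-TZVP 14.6 kcal/mol: 0.2 kcal/mol apart, within the allowance; with nothing added the two barriers lie 3.1 kcal/mol apart; this step is itself among the 111 steps counted.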